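Reading the groups off the drawing: `O=[N+]([O-])c1cccc([N:8]=[N+:9]=[N-:7])c1.NC(=O)[CH:6]=[CH2:4]>>NC(=O)[C@@H:6]1[N:7]=[N:9][N:8](c2cccc([N+](=O)[O-])c2)[CH2:4]1`. On the azide, N8 carries the aryl ring, and that ring has a nitro group meta to the azide. N9 is the middle nitrogen, with the formal plus charge, and N7 is the bare terminal nitrogen, with the formal minus charge. On the alkene, C6 carries one hydrogen and a primary amide group, attached through the amide's carbonyl carbon, so a carbonyl sits right next to this reacting carbon. C4 is the unsubstituted methylene end. The aryl-bearing end of the azide meets the methylene end of the alkene, and N8-C4 forms. The bare end of the azide meets the amide-bearing carbon, and N7-C6 forms. C4-C6 drops to a single bond, and N8-N9 drops to a single bond. No bond breaks. What is new in the product is a ring of five atoms, three nitrogens in a row and two carbons. The formal charges on N9 and N7 are gone. C6 is a stereocentre bearing N7, C4, the amide group and a hydrogen, and C4 is a ring methylene bonded to N8.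

We have computed 33 reactions of this reaction's class ourselves and counted them into a card (a summary in numbers, counted over reactions of one class); as drawn, each of them is a 1,3-dipolar cycloaddition of an azide to an alkene; without exception they pair an azide with a monosubstituted alkene; the card takes, of each reaction, the path that bonds the substituted carbon of the alkene to the terminal nitrogen of the azide. The setting: electronic energy, ωB97M-V/def2-TZVP//B3LYP-D3(BJ)/def2-SVP, the gas phase; a barrier is measured from the separated molecules. From 16.0 kcal/mol to 23.8 kcal/mol run the middle eight tenths of the card's barriers; the median of all is 18.4 kcal/mol. On its own members, one left out at a time, the card's estimate errs by 2.7 kcal/mol on the mean and stays within two kcal/mol for 45% of them. Estimated from the other members alone, this reaction's barrier is 18.5 kcal/mol. This reaction's own calculation finds a barrier of 16.2 kcal/mol. Of the card's barriers eight in ten fill a range, and this one lies inside it. The estimate came out 2.3 kcal/mol too high, a miss about as large as the card's mean error of 2.7 kcal/mol. At the saddle point, N8-C4 measures 2.03 Å to 2.17 Å in eight of ten of the card's reactions, 2.11 Å by the card's estimate and 2.10 Å in the calculation; N7-C6 measures 2.13 Å to 2.25 Å in eight of ten of the card's reactions, 2.19 Å by the card's estimate and 2.20 Å in the calculation. N7-C6 is the longer of the two forming bonds in the card's estimate and in the calculation alike.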